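Student: In this reaction, on the way to the transition state, is it the carbon bearing the amino group whose charge changes by the largest amount?

Tutor: Here is the reaction as drawn. `C/[CH:8]=[C:3](/[C:1](O)=C/O)[NH2:9]>>C[CH:8](/[C:1](O)=C/O)[C-:3]=[NH2+:9]` The reactant is a chain of two carbon-carbon double bonds with an amino group on one alkene carbon, a methyl group at the chain end and two hydroxyl groups on the other alkene. The dihydroxyvinyl group changes its place of attachment: C1-C8 forms and C1-C3 breaks.

The IAO charges on the labelled atoms, at B3LYP-D3(BJ)/def2-SVP, in e, each at the reactant end of the path, at the transition state and at the product end: N9 -0.49, -0.50, -0.32; C3 0.09, -0.16, -0.14; C1 0.10, 0.18, 0.12; C8 -0.25, -0.08, -0.13.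

C3 is the alkene carbon that bears the amino group, drawn with a formal negative charge in the product, and on the way to the transition state C3 has become more negative by 0.25 e: the largest such shift among the labelled atoms. C8 is its neighbour, the alkene carbon that bears the methyl group and one hydrogen; among the labelled atoms C8 has become more positive by 0.17 e on the way to the transition state, more than any other.

Again reactant end, transition state, product end of the path: the Wiberg orders (IAO basis, at B3LYP-D3(BJ)/def2-SVP) of the bonds that change: C1-C8 0.01, 0.56, 0.98; C1-C3 1.07, 0.80, 0.02; C3-N9 1.13, 1.14, 1.68; C3-C8 1.68, 1.27, 1.04.

C1 is the carbon of the dihydroxyvinyl group that bears a hydroxyl group, and both bonds of the migration end at it; at the transition state C1-C8, which forms, has gone through 56% of its change in bond order, the most among the bonds that form or break, and C1-C3, which breaks, through 26%, the least. A synchronicity of 1 would mean that the bonds that form or break (C1-C8 and C1-C3) have all gone through the same share of their change in bond order at the transition state; it is 0.62, and the bonds that only change their order are not counted in it. Added up over the changing bonds that end at one atom, the Wiberg orders at the reactant end of the path, at the transition state and at the product end come to: C3 (C1-C3, C3-N9 and C3-C8): 3.88, 3.21, 2.74, at the transition state neither lowest nor highest by as much as 0.10; C8 (C1-C8 and C3-C8): 1.69, 1.83, 2.02, at the transition state neither lowest nor highest by as much as 0.10.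

With C1 bridging C3 and C8 in a three-membered ring at the transition state, and the C3-N9 bond to the amino nitrogen lying outside that ring, the calculation gives a barrier of 62.6 kcal/mol in electronic energy above the minimum at the reactant end of the path at ωB97M-V/def2-TZVP//B3LYP-D3(BJ)/def2-SVP in the gas phase.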